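Start with what is drawn: `Br[C:2]#[N+:5][O-:6].C[C:8](C)=[CH:7]c1ccncc1>>C[C:8]1(C)[O:6][N:5]=[C:2](Br)[C@@H:7]1c1ccncc1`. On the left, C2 carries a bromine and is triply bonded to N5, and N5 carries O6, with a formal positive charge on N5 and a formal negative charge on O6. In the partner, C8 carries two methyl groups, while C7 carries one hydrogen and a pyridine ring, joined through the ring carbon across from the ring nitrogen.

As drawn, from left to right, this step is a 1,3-dipolar cycloaddition of a nitrile oxide to an alkene.

Two bonds form, C2-C7 and O6-C8, while C2-N5 drops to a double bond and C7-C8 drops to a single bond. The product holds a ring of five atoms: O6, N5, C2, C7 and C8. The bromine stays on C2, the pyridine ring on C7 and both methyl groups on C8.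

How high is the climb from the two separated molecules to the saddle point? When someone quotes the barrier, which number do they mean? How far does that number move with the kind of energy, the method and the surrounding medium?

What follows is electronic energy at ωB97M-V/def2-TZVP on geometries from B3LYP-D3(BJ)/def2-SVP in the gas phase, with each barrier counted from the separated molecules, wherever nothing else is named. The saddle point stands at a 9.4 kcal/mol barrier above the separated molecules, in electronic energy at ωB97M-V/def2-TZVP//B3LYP-D3(BJ)/def2-SVP in the gas phase. Zero-point energy brings a 9.7 kcal/mol barrier above the separated molecules, in electronic energy with zero-point energy at ωB97M-V/def2-TZVP//B3LYP-D3(BJ)/def2-SVP in the gas phase. Enthalpy comes out as a 9.2 kcal/mol barrier above the separated molecules, in enthalpy at ωB97M-V/def2-TZVP//B3LYP-D3(BJ)/def2-SVP in the gas phase. Free energy gives a 21.9 kcal/mol barrier above the separated molecules, in free energy (harmonic, 1 atm) at ωB97M-V/def2-TZVP//B3LYP-D3(BJ)/def2-SVP in the gas phase. A separate treatment of the low modes brings a 22.2 kcal/mol barrier above the separated molecules, in free energy (low modes after Grimme, 1 atm) at ωB97M-V/def2-TZVP//B3LYP-D3(BJ)/def2-SVP in the gas phase.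

The standard state is the agreed concentration of dissolved species at which a free energy is quoted, the same for every molecule in the reaction. Moving to the molar state brings a 20.0 kcal/mol barrier above the separated molecules, in free energy (harmonic, 1 M) at ωB97M-V/def2-TZVP//B3LYP-D3(BJ)/def2-SVP in the gas phase. With the low modes handled separately, the calculation has a 20.3 kcal/mol barrier above the separated molecules, in free energy (low modes after Grimme, 1 M) at ωB97M-V/def2-TZVP//B3LYP-D3(BJ)/def2-SVP in the gas phase.

Now keep the geometries and change the method. Level after level on the same structures (the saddle point and the minima on both sides, from B3LYP-D3(BJ)/def2-SVP), the barrier in electronic energy above the separated molecules in the gas phase reads 4.5 kcal/mol at B3LYP-D3(BJ)/def2-SVP, 2.3 kcal/mol at B3LYP-D3(BJ)/6-31G(d), 5.6 kcal/mol at PBE0-D3(BJ)/def2-SVP, 7.7 kcal/mol at PBE0-D3(BJ)/def2-TZVP and 9.4 kcal/mol at ωB97M-V/def2-TZVP. Three comparisons start from the method that made the geometries. Set against B3LYP-D3(BJ)/def2-SVP, B3LYP-D3(BJ)/6-31G(d)//B3LYP-D3(BJ)/def2-SVP lowers the barrier, counted from the separated molecules, by 2.2 kcal/mol; both barriers are in electronic energy in the gas phase. Next, set against B3LYP-D3(BJ)/def2-SVP, PBE0-D3(BJ)/def2-SVP//B3LYP-D3(BJ)/def2-SVP raises the barrier, counted from the separated molecules, by 1.1 kcal/mol; both barriers are in electronic energy in the gas phase. Then, set against B3LYP-D3(BJ)/def2-SVP, PBE0-D3(BJ)/def2-TZVP//B3LYP-D3(BJ)/def2-SVP raises the barrier, counted from the separated molecules, by 3.2 kcal/mol; both barriers are in electronic energy in the gas phase.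

The surrounding medium comes last. Going from the gas phase to a conductor-like polarizable continuum model of acetonitrile at B3LYP-D3(BJ)/def2-SVP, in electronic energy, raises the barrier, counted from the separated molecules, by 1.9 kcal/mol. Next, going from the gas phase to the SMD (solvation model based on density) continuum model of acetonitrile at B3LYP-D3(BJ)/def2-SVP, in electronic energy, raises the barrier, counted from the separated molecules, by 1.4 kcal/mol. For the other solvent, going from the gas phase to the SMD (solvation model based on density) continuum model of toluene at B3LYP-D3(BJ)/def2-SVP, in electronic energy, raises the barrier, counted from the separated molecules, by 1.5 kcal/mol.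

Where does the step lead? The step has a reaction energy that comes to -53.4 kcal/mol between the minima at the two ends of the path, in electronic energy at ωB97M-V/def2-TZVP//B3LYP-D3(BJ)/def2-SVP in the gas phase. It also has a reaction energy that comes to -42.6 kcal/mol between the minima at the two ends of the path, in electronic energy at B3LYP-D3(BJ)/def2-SVP in the gas phase.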